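`C[C:1](/[CH:8]=[CH:7]\O)=[C:3](/C)N`

Student: What does it do to the barrier of this ring closure if the methyl group on C1 is replaced by an amino group?

Tutor: Begin with the drawn structures. The methyl member is `C[C:1](/[CH:8]=[CH:7]\O)=[C:3](/C)N` and the amino member is `C/[C:3](N)=[C:1](N)\[CH:8]=[CH:7]/O`. In each, four carbons stand in a row: C3, C1, C8, C7. C3 bears a methyl group and an amino group, and C7 bears a hydroxy group. The bond C3-C7 forms, and a ring of four carbons results, as in `C[C:1]1=[CH:8][CH:7](O)[C:3]1(C)N` and `C[C:3]1(N)[C:1](N)=[CH:8][CH:7]1O`. Along the way C1-C3 drops to a single bond, C1-C8 rises to a double bond, and C7-C8 drops to a single bond. The varied group stands on C1. That atom takes no part in the new bond itself; it is the neighbour of C3, which does.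

Looking at the structures alone, the forecaster reasoned that the amino member starts with two amino groups on one double bond. It thought that their lone pairs would push against each other and raise the energy of that starting diene. The forecaster argued that this burden should ease along the path, since C3 would become saturated and the amino group on C1 would then share its new double bond with no other nitrogen. It also reasoned that nitrogen on an inner diene carbon would raise the filled pi levels and help the closure, and that methyl would do this only weakly. The forecaster expected the amino member to have the lower barrier, by a moderate margin.

A word on conventions: unless something else is named, an energy here is an electronic energy at ωB97M-V/def2-TZVP on geometries from B3LYP-D3(BJ)/def2-SVP in the gas phase, and a barrier is counted from the minimum at the reactant end of the path. On the order of the two, the blind forecast that the amino member would have the lower barrier holds: the barrier in electronic energy above the minimum at the reactant end of the path at ωB97M-V/def2-TZVP//B3LYP-D3(BJ)/def2-SVP in the gas phase for the methyl member, 49.7 kcal/mol, is higher than that for the amino member, 46.5 kcal/mol. Set against each other, the barrier in electronic energy above the minimum at the reactant end of the path at ωB97M-V/def2-TZVP//B3LYP-D3(BJ)/def2-SVP in the gas phase of the amino member lies 3.2 kcal/mol below that of the methyl member. The blind forecast of 2.0 kcal/mol for the gap by which the amino member would lie below the other, both barriers taken in electronic energy above the minimum at the reactant end of the path at ωB97M-V/def2-TZVP//B3LYP-D3(BJ)/def2-SVP in the gas phase, came out 1.2 kcal/mol too small, which counts as a hit.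

Now to the two saddle points. On its place along the path, the transition state is central in both members. For the charges, the charges are IAO charges and the bond orders are of Wiberg's kind, in the IAO basis, at B3LYP-D3(BJ)/def2-SVP. C3 is the neighbour of the changed position and comes up next: the charge on C3 at the transition state of the amino member, 0.08 e, is more negative than that at the transition state of the methyl member, 0.11 e. At the other end of the new bond, the charge on C7 at the transition state of the methyl member, 0.03 e, and that at the transition state of the amino member, 0.05 e, are about the same. Where does each closure end? In the calculation, the reaction energy in electronic energy between the minima at the two ends of the path at ωB97M-V/def2-TZVP//B3LYP-D3(BJ)/def2-SVP in the gas phase for the amino member, 7.7 kcal/mol, is lower than that for the methyl member, 10.2 kcal/mol. Finally, the geometry's own level. There the methyl member has a 48.2 kcal/mol barrier in electronic energy above the minimum at the reactant end of the path at B3LYP-D3(BJ)/def2-SVP in the gas phase for the methyl member. The amino member comes to a 44.3 kcal/mol barrier in electronic energy above the minimum at the reactant end of the path at B3LYP-D3(BJ)/def2-SVP in the gas phase for the amino member.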